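Two molecules are drawn. The first is `c1ccc([C:3]#[N+:7][S-:2])cc1`, with a phenyl group on C3; C3 is bound to N7 and N7 to S2. The second is `CS/[CH:6]=[CH:1]/C`, with a methyl group on C1 and a methylthio group on C6. The whole reaction is `c1ccc([C:3]#[N+:7][S-:2])cc1.CS/[CH:6]=[CH:1]/C>>CS[C@@H:6]1[S:2][N:7]=[C:3](c2ccccc2)[C@H:1]1C`. C3-C1 and S2-C6 form, C3-N7 drops to a double bond, and C1-C6 drops to a single bond. The product `CS[C@@H:6]1[S:2][N:7]=[C:3](c2ccccc2)[C@H:1]1C` holds a five-membered ring. The methyl member has `C/[CH:1]=[CH:6]/C` as its partner, with a methyl group on C6 in place of the methylthio group. The one change sits on an atom that takes on a new bond. The neighbouring carbon C1 carries the same methyl group in both members.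

What should the group on C6 do to the barrier? One would expect the methylthio group to lift the occupied frontier orbital of the alkene. The forecaster reasoned that this orbital would put its larger coefficient on C1 and would meet the empty orbital of the nitrile sulfide at C3. The forecaster expected a much stronger interaction than with the methyl member. The forecaster judged that this electronic gain would outweigh any penalty from the size of the group. The forecaster concluded that the methylthio member would have the lower barrier and guessed a size for the gap.

Unless the sentence names something else, read every energy as electronic energy at ωB97M-V/def2-TZVP on geometries from B3LYP-D3(BJ)/def2-SVP in the gas phase and every barrier as measured from the separated molecules. The blind forecast that the methylthio member would have the lower barrier holds: the barrier in electronic energy above the separated molecules at ωB97M-V/def2-TZVP//B3LYP-D3(BJ)/def2-SVP in the gas phase for the methyl member, 11.4 kcal/mol, is higher than that for the methylthio member, 9.2 kcal/mol. On the size of the gap, the blind forecast of 3.0 kcal/mol for the gap by which the methylthio member would lie below the other, both barriers taken in electronic energy above the separated molecules at ωB97M-V/def2-TZVP//B3LYP-D3(BJ)/def2-SVP in the gas phase, came out 0.8 kcal/mol too large, which counts as a hit. Going from one member to the other, the barrier in electronic energy above the separated molecules at ωB97M-V/def2-TZVP//B3LYP-D3(BJ)/def2-SVP in the gas phase of the methylthio member lies 2.2 kcal/mol below that of the methyl member.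

Where on the path do the two saddle points stand? Bond orders are Wiberg bond orders in the IAO basis, at B3LYP-D3(BJ)/def2-SVP. The transition state is early in both members.

The group was exchanged on C6. The bond to ask about next is S2-C6. In the calculation, S2-C6 has covered 20% of the way to its product bond order at the transition state of the methylthio member, and S2-C6 has covered 25% of the way to its product bond order at the transition state of the methyl member.

What of C3-C1, the other bond that forms? The two members are about the same in the mean share of their change in bond order that the two forming bonds have made and the share of its change in bond order that C3-C1 has made, all at the transition state.

How evenly do the two forming bonds change? The synchronicity at the transition state of the methylthio member, 0.78, is smaller than that at the transition state of the methyl member, 0.92.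

Where does the step end? Each member closes to a five-membered ring with both new bonds in place. For the energy of that whole step, the reaction energy in electronic energy between the separate, relaxed molecules of the two sides at ωB97M-V/def2-TZVP//B3LYP-D3(BJ)/def2-SVP in the gas phase for the methyl member, -51.7 kcal/mol, and that for the methylthio member, -52.6 kcal/mol, are about the same.

How far does the effect on the barrier hang on the level? The level of the geometries supplies a second pair of barriers. The barrier in electronic energy above the separated molecules at B3LYP-D3(BJ)/def2-SVP in the gas phase for the methylthio member, 2.9 kcal/mol, is lower than that for the methyl member, 6.6 kcal/mol.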